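What stands on the reacting atoms? In the hydroxylamine `O[NH:9][CH3:5]` the nitrogen N9 bears a methyl group, a hydroxy group and one hydrogen. In the acid `C[C:3](O)=[O:6]` the carbon C3 bears a methyl group, a hydroxy group and the doubly bonded oxygen O6. Both channels begin with this pair.

Which bonds does channel 1 change? Its reaction is `O[NH:9][CH3:5].C[C:3](O)=[O:6]>>C[C:3](O)([O:6][CH3:5])[NH:9]O`. N9-C3 forms and C5-O6 forms, while C5-N9 breaks. C3-O6 drops to a single bond. The reacting atoms make a ring of four, and the product is one molecule, `COC(C)(O)NO`.

Which bonds does channel 2 change? Its reaction is `C[NH:9][OH:1].C[C:3](O)=[O:6]>>C[N:9]=[O:1].C[CH:3](O)[OH:6]`. Here the methyl group stays on nitrogen and two hydrogens change places. H9-C3 forms and H1-O6 forms, while N9-H9 breaks and O1-H1 breaks. N9-O1 rises to a double bond, and C3-O6 drops to a single bond. The reacting atoms make a ring of six, and two products result, `CN=O` and `CC(O)O`.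

What would one expect from the structures alone? The forecaster reasoned that a methyl group would be a poor migrating group, having no lone pair to help it bridge two heteroatoms. It reasoned that the small ring would add to the cost of moving the methyl carbon. The forecaster thought that the light hydrogens of the other channel would be shared easily in the wider ring, and that the two transfers would help each other. It expected the hydride-like transfer to the carboxyl carbon to be demanding all the same. The forecaster expected that the hydrogen channel would have the lower barrier, by a wide gap.

What does the saddle point of channel 1 show? The calculation gives 1.51 Å for N9-C3 and 2.10 Å for C5-O6 and 2.13 Å for C5-N9 at the transition state of channel 1. On what the next statements rest: the bond orders are of Wiberg's kind, in the IAO basis and the charges are IAO charges, at B3LYP-D3(BJ)/def2-SVP on the data set's geometries. On the new bonds of the small ring: N9-C3 is further along than C5-O6 at the transition state of channel 1. On the methyl carbon's two contacts: at the transition state of channel 1, C5-N9 is further along than C5-O6. On the saddle point overall: the transition state of channel 1 is late.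

What does the saddle point of channel 2 show? The calculation gives 1.33 Å for H9-C3 and 1.05 Å for H1-O6 and 1.27 Å for N9-H9 and 1.45 Å for O1-H1 at the transition state of channel 2. On the two new bonds to hydrogen: at the transition state of channel 2, H9-C3 is less advanced than H1-O6. On the two bonds that break: at the transition state of channel 2, N9-H9 is less advanced than O1-H1. The moving hydrogens carry a charge of 0.15 e on H9 at the transition state of channel 2 and a charge of 0.33 e on H1. On the saddle point overall: the transition state of channel 2 is central.

How high are the barriers? A convention comes before the energies: unless something else is named, an energy here is an electronic energy at B3LYP-D3/TZVP in the gas phase, and a barrier is counted from the separate reactants, each as the data set optimised it on its own. The energies are the RGD1 data set's own, at B3LYP-D3/TZVP; the set assigned each saddle point to its reaction with a trained classifier and reports no path followed from any of them at a DFT level; bond orders and charges are ours, at B3LYP-D3(BJ)/def2-SVP on the data set's geometries. On the two barriers: the blind forecast that channel 2 would have the lower barrier holds: the barrier in electronic energy at B3LYP-D3/TZVP in the gas phase (above the separate reactants, each as the data set optimised it on its own) on channel 1, 61.9 kcal/mol, is higher than that on channel 2, 40.1 kcal/mol. On the distance between them: the blind forecast of 20.0 kcal/mol for the gap by which channel 2 would lie below the other, both barriers taken in electronic energy at B3LYP-D3/TZVP in the gas phase (above the separate reactants, each as the data set optimised it on its own), came out 1.8 kcal/mol too small, which counts as a hit.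

What can be said of the outcome? The calculation finds that the barrier in electronic energy at B3LYP-D3/TZVP in the gas phase (above the separate reactants, each as the data set optimised it on its own) of channel 2 lies 21.8 kcal/mol below that of channel 1. No winner is named among these channels: the data set holds further channels from this reactant that are not told here.

And the product sides? The calculation finds that the reaction energy in electronic energy at B3LYP-D3/TZVP in the gas phase (between the molecules of the two sides, each as the data set optimised it on its own) on channel 1, 3.8 kcal/mol, is lower than that on channel 2, 28.2 kcal/mol.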